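`CC(C)/[CH:5]=[S+:8]/[O-:7].CC[C:9](C)=[CH2:4]>>CC[C@@:9]1(C)[C@H:5](C(C)C)[S:8][O:7][CH2:4]1`

`CC(C)/[CH:5]=[S+:8]/[O-:7].C[C:9](C(F)(F)F)=[CH2:4]>>CC(C)[C@@H:5]1[S:8][O:7][CH2:4][C@@:9]1(C)C(F)(F)F`

Taken from left to right as drawn, the one reaction is a 1,3-dipolar cycloaddition of a sulfine (a thiocarbonyl oxide) to an alkene and so is the other.

Single change between the two drawings: an ethyl group in the ethyl member, a trifluoromethyl group in the trifluoromethyl member. Left-hand side of each member: two separate molecules. One is the same sulfine in both, with C5 carrying a hydrogen and an isopropyl group and double-bonded to S8, and S8 carrying O7, with a formal plus charge on S8 and a formal minus charge on O7. The other is an alkene whose methylene end, C4, is double-bonded to C9, and C9 has a methyl group. Right-hand side of each member: one neutral molecule, a ring of five atoms running C5, S8, O7, C4, C9 and back to C5. Same bond changes in both members. Two bonds form: C5-C9 and O7-C4. C5-S8 drops to a single bond, and C9-C4 drops to a single bond. The formal charges on S8 and O7 are gone. The varied group stands directly on C9, an atom whose bonds change: on the left an alkene carbon, on the right a ring carbon bonded to C5 and C4.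

For both members the reaction energy is taken between the separate, relaxed molecules of the two sides, right-hand side less left-hand side; two reaction energies within 1.0 kcal/mol of each other are too close to call; otherwise the more negative one is named as the lower; the four numbers rest on the structures optimised in the gas phase; the four reaction energies are electronic energies, computed at B3LYP-D3(BJ)/def2-SVP.

Taken in the gas phase, the reaction energy is -39.7 kcal/mol in the ethyl member's case and -41.8 kcal/mol in the trifluoromethyl member's; the difference comes to 2.1 kcal/mol, and the lower value belongs to the trifluoromethyl member.

In a conductor-like polarizable continuum model of toluene the ethyl member shows a reaction energy of -38.3 kcal/mol, the trifluoromethyl member one of -39.8 kcal/mol, so that the trifluoromethyl member lies 1.5 kcal/mol lower.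

Subtracting the ethyl member's reaction energy from the trifluoromethyl member's gives the energy of a formal exchange: the trifluoromethyl member's reaction forwards, the ethyl member's backwards.

The step from the gas phase to the conductor-like model of toluene changes the reaction energy of the ethyl member by +1.4 kcal/mol and that of the trifluoromethyl member by +2.0 kcal/mol; the difference between the two changes by 0.6 kcal/mol, from -2.1 kcal/mol to -1.5 kcal/mol.

Within the class (480 counted pairs from 376 reactions), 0.3 kcal/mol is the median size of a difference's change, 1.8 kcal/mol that of a reaction energy's shift; in eight pairs out of ten the change is 0.5 kcal/mol or less; a lower member can be named in the gas phase in 374 pairs: in the conductor-like model of toluene the same member is lower in 364, the other in none, and the call is too close in 10; this pair was itself counted.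

For a pair of the class that was not counted, take the difference as it stands in the gas phase and use that value in the conductor-like model of toluene: eight pairs out of ten stay within 0.5 kcal/mol; the ranking is kept in 364 of 374 ranked pairs; the 0.3 kcal/mol of a difference compares with 1.8 kcal/mol for a reaction energy on its own: at least double; what is measured is the change of medium, not the error of the continuum model.

In this pair the difference changes by 0.6 kcal/mol, outside the rule's 0.5 kcal/mol; and the trifluoromethyl member keeps the lower reaction energy from the gas phase to the conductor-like model of toluene.

How often such an estimate holds was counted on some computed cases of the class; for further cases it may hold less often.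

The def2-SVP basis is too small for the bonds of oxidised sulfur. The gas-phase reaction energies are better taken from ωB97M-V/def2-TZVP, which on the same geometries gives -31.5 kcal/mol for the ethyl member and -32.3 kcal/mol for the trifluoromethyl member. By those values the two reaction energies are too close to rank. In toluene, by the same solvent shifts as above, they become -30.1 kcal/mol for the ethyl member and -30.3 kcal/mol for the trifluoromethyl member, so there the two reaction energies are too close to rank.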